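`CC[C:7]#[N+:6][N-:4]C.c1coc([C:1]#[N:9])n1>>CC[c:7]1[n:6][n:4](C)[c:1](-c2ncco2)[n:9]1`

`CC[C:7]#[N+:6][N-:4]C.C1COC([C:1]#[N:9])O1>>CC[c:7]1[n:6][n:4](C)[c:1](C2OCCO2)[n:9]1`

The two reactions shown share their class: either one, taken from left to right as drawn, is a 1,3-dipolar cycloaddition of a nitrile imine to a cyano group.

In the oxazol-2-yl member and the 1,3-dioxolan-2-yl member alike, the left-hand side holds the same nitrile imine: C7, N6 and N4 stand in a row, with an ethyl group on C7 and a methyl group on N4. Beside it stands a second molecule, whose cyano group consists of C1 and N9. The right-hand side of each reaction is one molecule that contains a new five-membered ring. The atoms of that ring are C7, N6, N4, C1 and N9. Two bonds form, C7-N9 and N4-C1, and they close the ring. No pair of bonded atoms is parted, but C7-N6 and N9-C1, both drawn triple on the left-hand side, are ring bonds on the right-hand side. The one group that is changed sits directly on C1, an atom whose bonds change, on both sides of each reaction. On the left-hand side it is bonded to the cyano carbon; on the right-hand side it stands on the ring atom between N4 and N9. The oxazol-2-yl group is attached through the ring carbon between its ring nitrogen and ring oxygen, the 1,3-dioxolan-2-yl group through the ring carbon between its two ring oxygens.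

Structures are not part of the comparison: reactants and products are those of B3LYP-D3(BJ)/def2-SVP, and so are the harmonic frequencies; what is compared throughout is the reaction energy at B3LYP-D3(BJ)/def2-SVP in the gas phase; lower means more negative or less positive, and a lower member is named only where the two differ by more than 1.0 kcal/mol; both reaction energies are defined alike: the difference between the separate, relaxed molecules of the two sides, with the left-hand side subtracted; in the free energies the temperature is 298.15 K and each molecule is an ideal gas at 1 atm; a product that is one molecule has less free motion than the two reactants had, and only the free energy counts that loss of entropy. In electronic energy, -92.5 kcal/mol is computed as the reaction energy of the oxazol-2-yl member, -90.2 kcal/mol as that of the 1,3-dioxolan-2-yl member: the oxazol-2-yl member is lower in reaction energy by 2.3 kcal/mol. The oxazol-2-yl member's reaction energy in free energy amounts to -72.9 kcal/mol, the 1,3-dioxolan-2-yl member's to -70.3 kcal/mol, so that the oxazol-2-yl member lies 2.6 kcal/mol lower. On paper, the 1,3-dioxolan-2-yl member's reaction forwards and the oxazol-2-yl member's backwards add up to an exchange, whose energy is the 1,3-dioxolan-2-yl member's reaction energy less the oxazol-2-yl member's. The step from electronic energy to free energy changes the reaction energy of the oxazol-2-yl member by +19.6 kcal/mol and that of the 1,3-dioxolan-2-yl member by +19.9 kcal/mol; with its sign, the difference is +2.3 kcal/mol before and +2.6 kcal/mol after the change, 0.3 kcal/mol apart. From 34 reactions of this class 30 pairs were formed and counted: the median shift of a reaction energy is 19.2 kcal/mol in size, the median change of a difference 0.4 kcal/mol; eight in ten differences change by 1.1 kcal/mol or less; for the 20 pairs that can be ranked in electronic energy, the ranking in free energy is the same in 19, reversed in none and too close to call in 1; that count includes this pair. In the case of one more pair from this class, the difference in electronic energy is kept as the estimate in free energy, with 1.1 kcal/mol either way covering eight cases out of ten; the ranking is kept in 19 of 20 ranked pairs; the 0.4 kcal/mol of a difference compares with 19.2 kcal/mol for a reaction energy on its own: at least double; what is measured is the change of the kind of energy, not the error of the harmonic treatment. For this pair the rule is off by 0.3 kcal/mol, a miss within the 1.1 kcal/mol that covers eight pairs in ten; the ranking is the same both times: the oxazol-2-yl member lies lower in electronic energy and in free energy.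

How often such an estimate holds was counted on some computed cases of the class; for further cases it may hold less often.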